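In `CC[C:7](C(=O)OC)=[N+:2]=[N-:9].c1coc([C:1]#[CH:3])n1>>CC[C@:7]1(C(=O)OC)[N:2]=[N:9][C:1](c2ncco2)=[CH:3]1` two bonds have to be made, C7-C3 and N9-C1. No bond is drawn as breaking. C7-N2 drops to a single bond and C3-C1 drops to a double bond, while N2-N9 is drawn double on both sides. The diazo carbon C7 carries an ethyl group and the ester group, and N9 is the terminal nitrogen, bound to N2 alone. In the alkyne, C3 is the terminal carbon with its hydrogen, and C1 carries the oxazole ring through that ring's carbon between oxygen and nitrogen. C7 joins C3 and N9 joins C1, so a ring closes through C7, N2, N9, C1 and C3. The step drawn here, read from left to right, is a 1,3-dipolar cycloaddition of a diazo compound to an alkyne. At the saddle point the reacting atoms form a ring of five atoms, and the shape there is s-trans: the carbonyl group on C7 has its oxygen on the side of its bond to C7 away from the double bond C7-N2.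

How high is the barrier on the way to this ring? How far does that number differ from one level of theory to another, and what reaction energy comes with each level? The saddle point and the minima on both sides were optimised at B3LYP-D3(BJ)/def2-SVP, and every other level below is a single point on those geometries. The level is B3LYP-D3(BJ)/def2-SVP in the gas phase, the energies are given in electronic energy and a barrier is counted from the separated molecules, unless something else is named. The climb to the saddle point comes out as an 11.8 kcal/mol barrier at B3LYP-D3(BJ)/def2-SVP in the gas phase, in electronic energy, above the separated molecules. Across the whole step the calculation gives a reaction energy of -47.8 kcal/mol at B3LYP-D3(BJ)/def2-SVP in the gas phase, in electronic energy, between the separate, relaxed molecules of the two sides.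

PBE0-D3(BJ)/def2-SVP keeps the basis set of the optimisation and has another functional. On those geometries the calculation yields a 10.6 kcal/mol barrier at PBE0-D3(BJ)/def2-SVP//B3LYP-D3(BJ)/def2-SVP in the gas phase, in electronic energy, above the separated molecules. In electronic energy in the gas phase, the change from B3LYP-D3(BJ)/def2-SVP to PBE0-D3(BJ)/def2-SVP//B3LYP-D3(BJ)/def2-SVP lowers the barrier, counted from the separated molecules, by 1.2 kcal/mol. For the whole step the result is a reaction energy of -56.7 kcal/mol at PBE0-D3(BJ)/def2-SVP//B3LYP-D3(BJ)/def2-SVP in the gas phase, in electronic energy, between the separate, relaxed molecules of the two sides.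

B3LYP-D3(BJ)/6-31G(d) keeps the functional of the optimisation and takes another basis set. Here the calculation arrives at a 10.6 kcal/mol barrier at B3LYP-D3(BJ)/6-31G(d)//B3LYP-D3(BJ)/def2-SVP in the gas phase, in electronic energy, above the separated molecules. In electronic energy in the gas phase, the change from B3LYP-D3(BJ)/def2-SVP to B3LYP-D3(BJ)/6-31G(d)//B3LYP-D3(BJ)/def2-SVP lowers the barrier, counted from the separated molecules, by 1.2 kcal/mol. The step as a whole comes with a reaction energy of -50.9 kcal/mol at B3LYP-D3(BJ)/6-31G(d)//B3LYP-D3(BJ)/def2-SVP in the gas phase, in electronic energy, between the separate, relaxed molecules of the two sides.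

M06-2X/6-31G(d) shares that basis set and has a functional of its own. On the same geometries the climb amounts to a 13.9 kcal/mol barrier at M06-2X/6-31G(d)//B3LYP-D3(BJ)/def2-SVP in the gas phase, in electronic energy, above the separated molecules. In electronic energy in the gas phase, the change from B3LYP-D3(BJ)/def2-SVP to M06-2X/6-31G(d)//B3LYP-D3(BJ)/def2-SVP raises the barrier, counted from the separated molecules, by 2.1 kcal/mol. The reaction itself stands at a reaction energy of -53.8 kcal/mol at M06-2X/6-31G(d)//B3LYP-D3(BJ)/def2-SVP in the gas phase, in electronic energy, between the separate, relaxed molecules of the two sides.

The remaining level, ωB97X-D/6-311+G(d,p), has a functional and a basis set of its own. On those geometries the climb comes to a 15.6 kcal/mol barrier at ωB97X-D/6-311+G(d,p)//B3LYP-D3(BJ)/def2-SVP in the gas phase, in electronic energy, above the separated molecules. In electronic energy in the gas phase, the change from B3LYP-D3(BJ)/def2-SVP to ωB97X-D/6-311+G(d,p)//B3LYP-D3(BJ)/def2-SVP raises the barrier, counted from the separated molecules, by 3.8 kcal/mol. The product side completes the account with a reaction energy of -51.0 kcal/mol at ωB97X-D/6-311+G(d,p)//B3LYP-D3(BJ)/def2-SVP in the gas phase, in electronic energy, between the separate, relaxed molecules of the two sides.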